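Notes on the drawing, `CC(=O)[N-:8][N+:5](C)=[CH2:3].C[CH:9]=[CH2:6]>>CC(=O)[N:8]1[N:5](C)[CH2:3][CH2:6][C@H:9]1C`: N8 carries an acetyl group and a formal negative charge, its neighbour N5 carries a methyl group and a formal positive charge, and C3 on the far side of N5 is a bare methylene end, double-bonded to N5. As drawn, from left to right, this step is a 1,3-dipolar cycloaddition of an azomethine imine to an alkene. The azomethine imine `[CH2:3]=[N+:5](C)[N-:8]C(C)=O` offers N8 and C3 as its two ends, with N5 in the middle. The alkene `[CH2:6]=[CH:9]C` is propene: C6 is its methylene end with two hydrogens, C9 carries the methyl group and one hydrogen, and the double bond is C6-C9. Two bonds form between the molecules. C3-C6 forms between the two methylene ends, and N8-C9 forms between the negatively charged nitrogen and the methyl-bearing carbon. In the same step C3-N5 drops to a single bond and C6-C9 drops to a single bond. The product `CC(=O)[N:8]1[C@H:9](C)[CH2:6][CH2:3][N:5]1C` holds a new five-membered ring through N8, N5, C3, C6 and C9, both formal charges are gone, and C9 is now a stereocentre. The transition state of this step has the exo shape, with the methyl group on C9 as the reference group. B3LYP-D3(BJ)/def2-SVP for energies, geometries and harmonic frequencies alike, ideal gases at 298.15 K and 1 atm each; in this class two molecules meet at the saddle point, and barriers count from the separated molecules. A free energy of activation holds more than the electronic barrier: the changes in zero-point energy and thermal enthalpy, and the entropy change times minus the temperature. In free energy the barrier of this step reads 19.9 kcal/mol, in electronic energy 5.7 kcal/mol: they differ by the correction, +14.2 kcal/mol. By itself the entropy term is +13.3 kcal/mol: two molecules that moved freely are one unit at the saddle point, and that motion is now vibration. Counted over 101 of the class's steps, the correction has a median of +14.6 kcal/mol; the middle four fifths reach from +13.8 kcal/mol to +15.4 kcal/mol; the step told here lies inside that range. An estimate for a further step of the class: its electronic barrier and 14.6 kcal/mol on top, give or take 0.8 kcal/mol; at least four counted steps in five bear that out. On this step the rule predicts 20.3 kcal/mol, the calculation finds 19.9 kcal/mol, 0.4 kcal/mol away, inside the margin.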